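`C[C:5](C)=[S+:1][O-:6].C[C:9]#[C:4]C(F)(F)F`

Student: How high is the barrier of this step, and how far does the number differ from one level of theory to another?

Tutor: Let us begin with the ring of reacting atoms at the saddle point, which has five members: C5, S1, O6, C9 and C4. They come from the two molecules on the left of this reaction: `C[C:5](C)=[S+:1][O-:6].C[C:9]#[C:4]C(F)(F)F>>C[C:5]1(C)[S:1][O:6][C:9](C)=[C:4]1C(F)(F)F`. On the left, C5 carries two methyl groups and is doubly bonded to S1, and S1 bears O6. The formal plus charge stands on S1 and the formal minus charge on O6. In the other molecule, C9 carries a methyl group, C4 carries the trifluoromethyl group, and a triple bond joins them.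

As drawn, from left to right, this step is a 1,3-dipolar cycloaddition of a sulfine (a thiocarbonyl oxide) to an alkyne.

Reading across the arrow, two bonds form: C5-C4 and O6-C9. C4-C9 drops to a double bond, and C5-S1 drops to a single bond.

The saddle point and the minima on both sides were optimised at B3LYP-D3(BJ)/def2-SVP, and each other level is a single point on those same structures. Two questions are open now. How high is the barrier at each level? And what does each level say about the reaction energy?

For all that follows, the level is B3LYP-D3(BJ)/def2-SVP in the gas phase and the energies are given in electronic energy, unless something else is named; a barrier is counted from the separated molecules. With the structures in hand, the calculation arrives at an 8.8 kcal/mol barrier in electronic energy above the separated molecules at B3LYP-D3(BJ)/def2-SVP in the gas phase. Now keep the name of the method and take another basis set: this single point brings an 8.5 kcal/mol barrier in electronic energy above the separated molecules at B3LYP-D3(BJ)/6-31G(d)//B3LYP-D3(BJ)/def2-SVP in the gas phase. The third level has another functional and another basis set as well, and it yields a 16.4 kcal/mol barrier in electronic energy above the separated molecules at ωB97X-D/6-311+G(d,p)//B3LYP-D3(BJ)/def2-SVP in the gas phase.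

Now let us look at the two ends of the step, with the product set against the starting molecules. The geometry's own level brings a reaction energy in electronic energy between the separate, relaxed molecules of the two sides at B3LYP-D3(BJ)/def2-SVP in the gas phase that comes to -63.8 kcal/mol. The second level yields a reaction energy in electronic energy between the separate, relaxed molecules of the two sides at B3LYP-D3(BJ)/6-31G(d)//B3LYP-D3(BJ)/def2-SVP in the gas phase that comes to -62.6 kcal/mol. The third level arrives at a reaction energy in electronic energy between the separate, relaxed molecules of the two sides at ωB97X-D/6-311+G(d,p)//B3LYP-D3(BJ)/def2-SVP in the gas phase that comes to -59.7 kcal/mol.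

You also asked how far the barriers differ, so let us hold each single point against the geometry's own level, in the same order. For the second level, going from B3LYP-D3(BJ)/def2-SVP to B3LYP-D3(BJ)/6-31G(d)//B3LYP-D3(BJ)/def2-SVP, in electronic energy in the gas phase, moves the barrier, counted from the separated molecules, by 0.2 kcal/mol, which counts as about the same. Turning to the third level, going from B3LYP-D3(BJ)/def2-SVP to ωB97X-D/6-311+G(d,p)//B3LYP-D3(BJ)/def2-SVP, in electronic energy in the gas phase, raises the barrier, counted from the separated molecules, by 7.7 kcal/mol. Outside that comparison, ωB97M-V/def2-TZVP, which benchmarks usually find more accurate, gives this step a barrier of 19.0 kcal/mol and a reaction energy of -52.6 kcal/mol on the same geometries.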